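`COC/[C:5](C)=[S+:9]/[O-:7].COC(=O)[CH:2]=[CH2:1]>>COC[C@@:5]1(C)[S:9][O:7][C@@H:2](C(=O)OC)[CH2:1]1`

`C/[C:5](C1CC1)=[S+:9]\[O-:7].COC(=O)[CH:2]=[CH2:1]>>COC(=O)[C@@H:2]1[O:7][S:9][C@:5](C)(C2CC2)[CH2:1]1`

Each of the two reactions drawn here, read from left to right, is a 1,3-dipolar cycloaddition of a sulfine (a thiocarbonyl oxide) to an alkene.

The single change between the two structures is one group on C5: the methoxymethyl member carries a methoxymethyl group there, and the cyclopropyl member carries a cyclopropyl group. In each member, C5 also bears a methyl group and is doubly bonded to S9. S9 holds a formal positive charge and is singly bonded to O7, which holds a formal negative charge. These three atoms, C5, S9 and O7, make up the sulfine. The alkene partner is methyl acrylate in both members: C2 bears the methyl ester group, and C1 is a terminal methylene. Two bonds form, C5-C1 and O7-C2. C5-S9 drops to a single bond, C1-C2 drops to a single bond, and the formal charges disappear. No bond is drawn as breaking. The changed group therefore sits directly on a reacting atom, C5, which gains the new bond to C1. Each product is a saturated five-membered ring of C5, S9, O7, C2 and C1. In it, C5 is a quaternary carbon bearing the methyl group and the changed group, and C2 bears the ester group and one hydrogen.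

Each structure is the one optimised in the gas phase, and the solvent model is laid on it by a single point; for either member a barrier is the height above the separated molecules; two barriers that lie 1.0 kcal/mol or less apart count as too close to call; the barriers are told in electronic energy, all of them at B3LYP-D3(BJ)/def2-SVP. The barriers in the gas phase are 6.3 kcal/mol for the methoxymethyl member and 7.4 kcal/mol for the cyclopropyl member; between the two lies a gap of 1.1 kcal/mol, the methoxymethyl member being the lower. The methoxymethyl member comes to a barrier of 7.6 kcal/mol in a conductor-like polarizable continuum model of toluene, the cyclopropyl member to one of 8.6 kcal/mol; with 1.0 kcal/mol between the two, the barriers are too close to call. The barriers move by +1.3 kcal/mol for the methoxymethyl member and by +1.2 kcal/mol for the cyclopropyl member between the gas phase and the conductor-like model of toluene; the gap between the two, counted as the cyclopropyl member's barrier less the methoxymethyl member's, changes from +1.1 kcal/mol to +1.0 kcal/mol, by 0.1 kcal/mol. With 436 pairs of 356 reactions of this class counted, the median size of a barrier's move is 1.2 kcal/mol, that of a gap's move 0.3 kcal/mol; 0.6 kcal/mol or less holds for eight of ten gaps; among the 297 pairs with a called gap in the gas phase the order is the same in the conductor-like model of toluene for 272, the other way round for none and too close to call for 25; this pair is one of those counted. Should a further pair of this class come up, the gap in the conductor-like model of toluene is usually found within 0.6 kcal/mol of the gap in the gas phase; the barriers themselves move at least twice as far: 1.2 kcal/mol in the median against 0.3 kcal/mol; these numbers are on the change of medium alone, not on how true the continuum model is. This pair's gap moves by 0.1 kcal/mol, within the 0.6 kcal/mol that eight of ten keep; and the order that is called in the gas phase cannot be called in the conductor-like model of toluene.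

How often such an estimate holds was counted on some computed cases of the class; for further cases it may hold less often.

Oxidised sulfur needs a larger basis than def2-SVP. On the same geometries the more reliable ωB97M-V/def2-TZVP gives gas-phase barriers of 18.8 kcal/mol for the methoxymethyl member and 19.0 kcal/mol for the cyclopropyl member.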